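The forecaster could see the structures, the bonds that change, the level, the medium and the question asked, and it could see no number of the calculation. The step as drawn is `COC(=O)[N-:2][N+:6](C)=[CH2:9].CN(C)C(=O)[C:1]#[CH:3]>>COC(=O)[N:2]1[N:6](C)[CH2:9][CH:3]=[C:1]1C(=O)N(C)C`. The step drawn here, read from left to right, is a 1,3-dipolar cycloaddition of an azomethine imine to an alkyne. Partner A is `[CH2:9]=[N+:6](C)[N-:2]C(=O)OC`, which bears N2, N6 and C9, and partner B is `[CH:3]#[C:1]C(=O)N(C)C`, which bears C1 and C3. In partner A, N2 carries the negative formal charge and the methoxycarbonyl group, N6 carries the positive formal charge and a methyl group, and a double bond joins N6 to the methylene end C9. In partner B, C1 bears the dimethylamide group, C3 bears the terminal hydrogen, and a triple bond joins the two. Two bonds form, C9-C3 and N2-C1. The product as drawn is a five-membered ring that keeps a double bond between the two former alkyne carbons.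

The forecaster reasoned that C9 should be the most nucleophilic site of partner A because the lone pair on N2 would be partly tied up by the carbamate carbonyl, but this ranking is mistaken: the nucleophilic end of an azomethine imine is the terminal nitrogen, here N2. The forecaster judged that C3 would be the natural electrophilic site of partner B as the carbon remote from the amide carbonyl. It concluded that C9-C3 should be the more advanced bond at the transition state and that N2-C1 should stand at a noticeably longer distance. The forecaster argued that the amide on partner B should lower the barrier through a good donor-acceptor match. It argued that the carbamate on partner A should raise the barrier somewhat by damping the nucleophilicity of N2 and stabilising the reactant. The forecaster reasoned that the step should be strongly exothermic because two sigma bonds and a ring would form from a pi bond and a dipole. It concluded that the transition state should come early along the path.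

The calculation takes these questions one at a time, starting with the geometry. It locates a saddle point with a single imaginary frequency of 366i cm-1, and the path runs in one stage. The optimised structure has C9-C3 at 2.09 Å at the transition state. The forecast of 2.20 Å for C9-C3 came out 0.11 Å too long, which counts as a hit. The path ends with C9-C3 at 1.51 Å at the product end of the path. For the other forming bond, the saddle point has N2-C1 at 2.56 Å at the transition state. The forecast of 2.60 Å for N2-C1 came out 0.04 Å too long, which counts as a hit. Here the path closes with N2-C1 at 1.42 Å at the product end of the path.

The bond orders are of Wiberg's kind, in the IAO basis and the charges are IAO charges, at B3LYP-D3(BJ)/def2-SVP. How far have the bonds come by this point? The saddle point shows a C9-C3 bond order of 0.38 at the transition state and an N2-C1 bond order of 0.17. The drawn multiple bonds of the partners show a C9-N6 bond order of 1.37 and a C3-C1 bond order of 2.48. C9-C3 has made 37% of its change in bond order, and N2-C1 has made 16% of its change in bond order. The two forming bonds have made 26% of their change in bond order on average. The blind forecast that the transition state would be early holds: this is an early transition state. Turning to the motion across the saddle point, of the stretching of the two forming bonds in the imaginary mode, C9-C3 makes up 84%. Along the path N2-C1 lags behind C9-C3.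

Charge can be followed between the partners as well: partner A has given up 0.07 e of charge at the transition state, and partner B has taken up 0.07 e of charge at the transition state. Between the frontier orbitals of the two partners, the gap from the HOMO of partner A to the LUMO of partner B at B3LYP-D3(BJ)/def2-SVP, 5.3 eV, and the gap from the HOMO of partner B to the LUMO of partner A at B3LYP-D3(BJ)/def2-SVP, 5.4 eV, are about the same.

That leaves the energies. For these, unless something else is named, an energy here is an electronic energy at B3LYP-D3(BJ)/def2-TZVP on geometries from B3LYP-D3(BJ)/def2-SVP in the gas phase and a barrier is counted from the complex of the two partners. For the whole step the calculation finds a -46.5 kcal/mol reaction energy between the minima at the two ends of the path, in electronic energy at B3LYP-D3(BJ)/def2-TZVP//B3LYP-D3(BJ)/def2-SVP in the gas phase. Reaching the saddle point costs each partner energy, and the electronic distortion energy of partner A at B3LYP-D3(BJ)/def2-SVP in the gas phase, 11.7 kcal/mol, is larger than that of partner B, 8.8 kcal/mol. Against that stands an electronic interaction energy of -22.3 kcal/mol between the two distorted partners at the transition state at B3LYP-D3(BJ)/def2-SVP in the gas phase. The height of the step itself comes out as a barrier of 11.4 kcal/mol above the complex of the two partners, in electronic energy at B3LYP-D3(BJ)/def2-TZVP//B3LYP-D3(BJ)/def2-SVP in the gas phase. The blind forecast of 14.0 kcal/mol for the barrier in electronic energy above the complex of the two partners at B3LYP-D3(BJ)/def2-TZVP//B3LYP-D3(BJ)/def2-SVP in the gas phase came out 2.6 kcal/mol too high.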